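`Cl[C:8]#[N+:1][N-:7]c1ccccc1.c1coc([C:3]#[CH:2])c1`

Five atoms make up the ring in which the bonds change: C8, N1 and N7 from one partner, C2 and C3 from the other. A sceptic accepts that ring only from the drawing itself: `Cl[C:8]#[N+:1][N-:7]c1ccccc1.c1coc([C:3]#[CH:2])c1>>Cl[c:8]1[n:1][n:7](-c2ccccc2)[cH:2][c:3]1-c1ccco1`.

As drawn, from left to right, this step is a 1,3-dipolar cycloaddition of a nitrile imine to an alkyne.

Check the atoms one at a time. In `Cl[C:8]#[N+:1][N-:7]c1ccccc1`, C8 carries the chlorine and is drawn with a triple bond to N1; N1 bears the formal plus charge, and N7 bears the formal minus charge and the phenyl group. In `[CH:2]#[C:3]c1ccco1`, C3 carries the furan ring and is drawn with a triple bond to C2, and C2 carries the one hydrogen of the alkyne. In `Cl[c:8]1[n:1][n:7](-c2ccccc2)[cH:2][c:3]1-c1ccco1`, the chlorine stands on C8, the phenyl group on N7 and the furan ring on C3, and the five atoms are closed into a ring. Two bonds form: C8-C3 and N7-C2. C8-N1 and C3-C2, drawn triple in the partners, are drawn as ring bonds in the product.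

The drawing names the bonds and stops there. Distances and energies are what a sceptic asks for next, and their terms come before any figure. Unless something else is named, barriers are counted from the complex of the two partners and given in electronic energy, in the gas phase, at B3LYP-D3(BJ)/def2-SVP. Charges are IAO charges and bond orders are Wiberg bond orders in the IAO basis.

How far apart do C8 and C3 stand, and N7 and C2, near the start of the stretch in which the bonds change? 2% into the stretch of the path in which the bonds change, the electronic energy at B3LYP-D3(BJ)/def2-SVP in the gas phase stands at 6.8 kcal/mol above the complex of the two partners; C8-C3 is 2.68 Å long (bond order 0.07), N7-C2 is 2.62 Å long (0.07).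

The atoms to watch stay C8, C3, N7 and C2.

Where does the transition state lie? The transition state lies at 23% of the stretch of the path in which the bonds change.

How long are C8-C3 and N7-C2 there? 23% into the stretch of the path in which the bonds change, the electronic energy at B3LYP-D3(BJ)/def2-SVP in the gas phase stands at 8.5 kcal/mol above the complex of the two partners; C8-C3 is 2.41 Å long (bond order 0.18), N7-C2 is 2.41 Å long (0.17).

Is that point early or late? Early or late is judged here by the bond orders: on average the two forming bonds have come 14% of their way at the transition state (early under 40%, late over 60%), which makes it early; the place on the way, in per cent of the stretch, is a second measure.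

How high is the climb to it? The calculation arrives at a barrier of 8.5 kcal/mol above the complex of the two partners, in electronic energy at B3LYP-D3(BJ)/def2-SVP in the gas phase. Beside it stands a barrier of 9.7 kcal/mol above the complex of the two partners, in electronic energy at ωB97M-V/def2-TZVP//B3LYP-D3(BJ)/def2-SVP in the gas phase.

The same four atoms, C8, C3, N7 and C2, face one more test.

What do the two forming bonds look like near the close of the stretch? 97% into the stretch of the path in which the bonds change, the electronic energy at B3LYP-D3(BJ)/def2-SVP in the gas phase stands at 76.4 kcal/mol below the complex of the two partners; C8-C3 is 1.50 Å long (bond order 1.16), N7-C2 is 1.45 Å long (1.16). The point at 97% of that stretch is not the path's end: its energy stands 29.4 kcal/mol above the minimum at the product end of the path. The whole path comes out with a reaction energy that comes to -105.8 kcal/mol between the minima at the two ends of the path, in electronic energy at B3LYP-D3(BJ)/def2-SVP in the gas phase.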